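What is the barrier of the step `CC(=O)[C:1]1=[CH:5][C@@H:6](C)[S:4](=O)(=O)[CH2:9]1>>CC(=O)[C:1](/[CH:5]=[CH:6]\C)=[CH2:9].O=[S:4]=O`, and from which starting point, level and medium does that number come?

The reactant `CC(=O)[C:1]1=[CH:5][C@@H:6](C)[S:4](=O)(=O)[CH2:9]1` is a five-membered ring. Going round the ring, the atoms are S4, C6, C5, C1 and C9. S4 carries two oxygens and is bonded to C6 and C9. C6 carries a methyl group, C9 is a methylene, and C1 carries an acetyl group and is doubly bonded to C5. C6-S4 and C9-S4 break in the same step, and sulfur dioxide leaves as `O=S=O`. C5-C1 drops to a single bond, C6-C5 rises to a double bond, and C1-C9 rises to a double bond. What stays behind is the diene `C=C(/C=C\C)C(C)=O`. As drawn, from left to right, this step is a cheletropic loss of sulfur dioxide from a 3-sulfolene to a diene.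

The forecaster reasoned that both carbon-sulfur bonds would have to stretch a long way before the diene conjugation and the sulfur dioxide fragment developed. It reasoned that the methyl group on C6 should weaken C6-S4 and bring the barrier a little below that of the unsubstituted ring. The forecaster expected the reaction itself to cost electronic energy, with one ring breaking into two molecules. It argued that the diene conjugation and the stable sulfur dioxide should repay the two broken sigma bonds only in part.

A height needs a convention: the level is ωB97M-V/def2-TZVP//B3LYP-D3(BJ)/def2-SVP in the gas phase and the energies are given in electronic energy, unless something else is named; a barrier is counted from the reactant at its lowest located minimum. For this saddle point the calculation gives a barrier of 38.5 kcal/mol in electronic energy above the reactant at its lowest located minimum at ωB97M-V/def2-TZVP//B3LYP-D3(BJ)/def2-SVP in the gas phase. The blind forecast of 36.0 kcal/mol for the barrier in electronic energy above the reactant at its lowest located minimum at ωB97M-V/def2-TZVP//B3LYP-D3(BJ)/def2-SVP in the gas phase was 2.5 kcal/mol too low.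

The starting point is the first thing that can change. The minimum at the reactant end of the path is a starting point of its own, and counting from it gives a barrier of 36.7 kcal/mol in electronic energy above the minimum at the reactant end of the path at ωB97M-V/def2-TZVP//B3LYP-D3(BJ)/def2-SVP in the gas phase.

Next comes the level of theory. Keeping the structures of the saddle point and of the minima on both sides as B3LYP-D3(BJ)/def2-SVP gave them, the barrier in electronic energy above the reactant at its lowest located minimum in the gas phase is 23.5 kcal/mol at B3LYP-D3(BJ)/def2-SVP, 36.2 kcal/mol at M06-2X/def2-TZVP, 32.9 kcal/mol at ωB97X-D/def2-SVP and 38.5 kcal/mol at ωB97M-V/def2-TZVP. Put as a shift, in electronic energy in the gas phase, the change from B3LYP-D3(BJ)/def2-SVP to M06-2X/def2-TZVP//B3LYP-D3(BJ)/def2-SVP raises the barrier, counted from the reactant at its lowest located minimum, by 12.7 kcal/mol. In electronic energy in the gas phase, the change from B3LYP-D3(BJ)/def2-SVP to ωB97X-D/def2-SVP//B3LYP-D3(BJ)/def2-SVP raises the barrier, counted from the reactant at its lowest located minimum, by 9.4 kcal/mol.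

The medium comes last. Going from the gas phase to a conductor-like polarizable continuum model of acetonitrile at B3LYP-D3(BJ)/def2-SVP, in electronic energy, raises the barrier, counted from the reactant at its lowest located minimum, by 1.9 kcal/mol. With the second model of that solvent, going from the gas phase to the SMD (solvation model based on density) continuum model of acetonitrile at B3LYP-D3(BJ)/def2-SVP, in electronic energy, raises the barrier, counted from the reactant at its lowest located minimum, by 1.7 kcal/mol. Last, going from the gas phase to the SMD (solvation model based on density) continuum model of toluene at B3LYP-D3(BJ)/def2-SVP, in electronic energy, moves the barrier, counted from the reactant at its lowest located minimum, by 0.8 kcal/mol, which counts as about the same.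

Where the step leads remains. The path ends with a reaction energy in electronic energy between the minima at the two ends of the path at ωB97M-V/def2-TZVP//B3LYP-D3(BJ)/def2-SVP in the gas phase that comes to 14.1 kcal/mol. The same two minima show a reaction energy in electronic energy between the minima at the two ends of the path at B3LYP-D3(BJ)/def2-SVP in the gas phase that comes to 0.8 kcal/mol. The step also has a reaction energy in electronic energy between the separate, relaxed molecules of the two sides at ωB97M-V/def2-TZVP//B3LYP-D3(BJ)/def2-SVP in the gas phase that comes to 21.2 kcal/mol. The blind forecast of 10.0 kcal/mol for the reaction energy in electronic energy between the separate, relaxed molecules of the two sides at ωB97M-V/def2-TZVP//B3LYP-D3(BJ)/def2-SVP in the gas phase was 11.2 kcal/mol too low.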